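The forecaster thought at once of a shift of the vinyl group, and it reasoned from a count of the atoms that take part. The starting molecule `C=[CH:2][O:6][C:9](N)=[CH2:8]` carries a vinyl group on oxygen; its carbon C2 is bonded to O6, O6 to C9, and C9 bears both an amino group and the terminal methylene carbon C8. In the drawn product `C=[CH:2][CH2:8][C:9](N)=[O:6]` C2 is bonded to C8, and O6 is the oxygen of an amide group. Reading the two structures side by side, C2-O6 breaks and C2-C8 forms. C9-O6 rises to a double bond, and C9-C8 drops to a single bond. The reacting atoms C2, O6, C9 and C8 number four.

The forecaster reasoned that so few atoms would rule out a shift through a wider cyclic array, and it pictured C2 bridging between O6 and C8 on its way across. It argued that a shift of this kind across one face should be electronically disfavoured, so that the barrier should exceed that of a chair-like rearrangement through such a wider array. The amino group was expected to work in the other direction. In the forecaster's view it would push electron density toward C8, and it would support positive character on C9 as the oxygen pulled away. The forecaster concluded that such polarisation should bring the barrier down somewhat, but that the cost of the four-centre arrangement would remain. On the position of the saddle point the forecaster argued in two steps. It reasoned that the exchange of a vinyl ether and an enamine for an amide carbonyl should release much energy, so that the transition state should not be late. It thought that both partial bonds would nonetheless be well developed in a tight four-centre shift, so that the saddle point should be central and not early. For the geometry the forecaster expected a stretched forming bond and a stretched breaking bond, with C2 expected to be about equally distant from its old and its new partner.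

The calculated picture begins with the geometry. The reacting atoms form a ring of four atoms at the saddle point, and the path has a single stage. The new bond is followed through its two calculated lengths: the optimised structures show C2-C8 at 2.00 Å at the transition state and C2-C8 at 1.50 Å at the product end of the path. For this carbon-carbon distance, the blind forecast of 2.05 Å for C2-C8 at the transition state is 0.05 Å longer than the calculated value and counts as a hit. The carbon-oxygen bond of the vinyl group is taken next. The calculation has C2-O6 at 1.36 Å at the reactant end of the path and C2-O6 at 1.69 Å at the transition state. The forecast of 1.90 Å for C2-O6 is 0.21 Å longer than the calculated value. At the saddle point C2 thus lies closer to O6 than to C8, whereas the forecaster had expected about equal distances.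

How far the bonding has changed is a question for bond orders, and a convention is needed for them: the charges are IAO charges and the bond orders are of Wiberg's kind, in the IAO basis, at B3LYP-D3(BJ)/def2-SVP. At the saddle point the analysis yields C2-C8 with a bond order of 0.53 at the transition state and C2-O6 with a bond order of 0.58. The two bonds between the migration origin and terminus appear as C9-O6 with a bond order of 1.33 and C9-C8 with a bond order of 1.19. Expressed as progress, C2-C8 stands at 51% of its change in bond order, and C2-O6 stands at 44% of its change in bond order. As a mean over the pair, the two forming and breaking bonds have made 48% of their change in bond order on average, and the same analysis assigns a synchronicity of 0.92 at the transition state. Where the saddle point lies along the path is thereby addressed: the blind forecast that the transition state would be central holds: the saddle point is central.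

The energies remain, and they too need a convention: unless something else is named, an energy here is an electronic energy at ωB97M-V/def2-TZVP on geometries from B3LYP-D3(BJ)/def2-SVP in the gas phase, and a barrier is counted from the minimum at the reactant end of the path. Between the two drawn molecules the computed path has a reaction energy of -30.3 kcal/mol in electronic energy between the minima at the two ends of the path at ωB97M-V/def2-TZVP//B3LYP-D3(BJ)/def2-SVP in the gas phase. The climb to the four-membered saddle point comes out as a barrier of 54.2 kcal/mol in electronic energy above the minimum at the reactant end of the path at ωB97M-V/def2-TZVP//B3LYP-D3(BJ)/def2-SVP in the gas phase. Regarding this height, the blind forecast of 42.0 kcal/mol for the barrier in electronic energy above the minimum at the reactant end of the path at ωB97M-V/def2-TZVP//B3LYP-D3(BJ)/def2-SVP in the gas phase lies 12.2 kcal/mol under the calculated value.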